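In `C[C:3](N)([OH:2])[CH2:7][CH:8]=O>>C[C:3](N)=[CH2:7].O=[CH:8][OH:2]`, C3 carries a methyl group, an amino group and the hydroxyl group with its oxygen O2, C7 is a methylene carbon between C3 and C8, and C8 is an aldehyde carbon with its hydrogen and its carbonyl oxygen. The class of this step gathers steps that start from one molecule, drawn from two public data sets and recomputed alike, in each of which, as here, a carbon-oxygen bond forms, a carbon-carbon bond breaks, a carbon-oxygen bond breaks and a carbon-carbon single bond becomes a double bond. In the steps of one class the same bonds change and the same ones share an atom; the members have at most 10 non-hydrogen atoms.

What goes in, and what comes out? The reactant is one open molecule, a chain of four carbons that ends in the aldehyde group at C8. Two molecules come out of it.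

Which bonds change, and between which atoms? C3-O2 breaks, and C7-C8 breaks, which parts the chain between the methylene carbon and the aldehyde carbon. C8-O2 forms, and C3-C7 rises to a double bond. At the saddle point, C3, O2, C8 and C7 form a ring of four atoms.

What does each reacting atom bear in the products? In the enamine, C3 holds the methyl and amino groups at one end of the new double bond, and C7 is a methylene end. In formic acid, C8 holds O2 as a hydroxyl group beside its carbonyl oxygen and its hydrogen.

On geometries from B3LYP-D3(BJ)/def2-SVP throughout: electronic energies in the gas phase, with barriers from the minimum at the reactant end of the path. 46.2 kcal/mol at M06-2X/def2-TZVP, 43.8 kcal/mol at ωB97M-V/def2-TZVP: this step's barrier moves by -2.4 kcal/mol between the two. Among the 343 steps of its class computed alike the median move is -2.2 kcal/mol; between -3.1 kcal/mol and -0.5 kcal/mol lie eight of ten: this step lies inside that span. The barrier at ωB97M-V/def2-TZVP of a next step computed alike is estimated by its barrier at M06-2X/def2-TZVP with the class's median added, give or take 1.7 kcal/mol: of the steps counted, eight of ten or more bear that out. For this step the sum of 46.2 kcal/mol and the median is 44.0 kcal/mol; the barrier at ωB97M-V/def2-TZVP is 43.8 kcal/mol, 0.2 kcal/mol away, within the allowance; without the median the distance is 2.4 kcal/mol. This step belongs to the 343 steps counted.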